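`Cc1cccc([C:7]#[N+:4][S-:5])c1.CO[CH:3]=[CH2:9]>>CO[C@H:3]1[C:7](c2cccc(C)c2)=[N:4][S:5][CH2:9]1`

`O=Cc1cccc([C:7]#[N+:4][S-:5])c1.CO[CH:3]=[CH2:9]>>CO[C@H:3]1[C:7](c2cccc(C=O)c2)=[N:4][S:5][CH2:9]1`

Taken from left to right as drawn, the one reaction is a 1,3-dipolar cycloaddition of a nitrile sulfide to an alkene and so is the other.

The single change between the two structures is one group on the benzene ring: the methyl member carries a methyl group there, and the formyl member carries a formyl group in that position. All that I read off the drawings from here on applies to both members. The left-hand side of each reaction holds two molecules. One is the aryl nitrile sulfide, with a three-atom chain in which C7 is triple-bonded to N4 and N4 is singly bonded to S5, a formal plus charge on N4 and a formal minus charge on S5. The other is the alkene, a double bond between C3 and C9, with a methoxy group on C3 and with C9 as the methylene end. The right-hand side holds one molecule, with a neutral five-membered ring of C3, C7, N4, S5 and C9. That ring has two bonds the left-hand side lacks: C7-C3 forms and S5-C9 forms. C7-N4 drops to a double bond, C3-C9 drops to a single bond, and no bond is gone outright. The changed group stands further off than any neighbour of these atoms: C7 bears the benzene ring, and the methyl or formyl group sits meta to the ring carbon bonded to C7, on the left-hand side and on the right-hand side alike.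

Which member has the lower, that is the more negative, reaction energy is said only for differences above 1.0 kcal/mol; right-hand side less left-hand side, taken between the separate, relaxed molecules of the two sides: that is either member's reaction energy; the level B3LYP-D3(BJ)/def2-SVP and electronic energy are common to the four reaction energies; the four numbers rest on the structures optimised in the gas phase. The reaction energies in the gas phase are -39.2 kcal/mol (the methyl member) and -41.1 kcal/mol (the formyl member): a difference of 1.9 kcal/mol, and the formyl member lies lower. The methyl member's reaction energy in a conductor-like polarizable continuum model of acetonitrile amounts to -37.0 kcal/mol, the formyl member's to -38.7 kcal/mol: the formyl member is lower in reaction energy by 1.7 kcal/mol. The formyl member's reaction energy less the methyl member's equals the energy of an exchange on paper, in which the formyl member's reaction runs forwards and the methyl member's backwards. The step from the gas phase to the conductor-like model of acetonitrile changes the reaction energy of the methyl member by +2.2 kcal/mol and that of the formyl member by +2.4 kcal/mol; the difference reads -1.9 kcal/mol in the gas phase and -1.7 kcal/mol in the conductor-like model of acetonitrile and so changes by 0.2 kcal/mol. Within the class (1,131 counted pairs from 621 reactions), a pair's difference changes by a median of 0.8 kcal/mol, against 2.7 kcal/mol for a reaction energy alone, both as sizes; in eight pairs out of ten the change is 1.6 kcal/mol or less; of 879 pairs with a lower member in the gas phase, that member is still the lower in the conductor-like model of acetonitrile in 811, the other one in 2, and the call is too close in 66; that count includes this pair. On a further pair from this class, the difference in the gas phase serves as the estimate in the conductor-like model of acetonitrile, to within 1.6 kcal/mol eight times out of ten; the lower member stays the lower in 811 of 879 pairs that can be ranked; one reaction energy alone shifts by 2.7 kcal/mol in the median, at least double the 0.8 kcal/mol of a difference; the accuracy of the continuum model is not what these counts test. This pair's own difference changes by 0.2 kcal/mol between the two settings, within the rule's 1.6 kcal/mol; the ranking is the same both times: the formyl member lies lower in the gas phase and in the conductor-like model of acetonitrile.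

How often such an estimate holds was counted on some computed cases of the class; for further cases it may hold less often.

The gas-phase reaction energies are better taken from ωB97M-V/def2-TZVP, which on the same geometries gives -46.8 kcal/mol for the methyl member and -49.0 kcal/mol for the formyl member.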